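`CO[C:3](=O)[C@@:5]1(C)[CH:9]=[CH:8][CH:6]=[C:4]1[N+](=O)[O-]`

I have to make C3-C4 and break C3-C5, and I start by writing the change down: `CO[C:3](=O)[C@@:5]1(C)[CH:9]=[CH:8][CH:6]=[C:4]1[N+](=O)[O-]>>CO[C:3](=O)[C@@:4]1([N+](=O)[O-])[C:5](C)=[CH:9][CH:8]=[CH:6]1`. As drawn, from left to right, this step is a [1,5]-sigmatropic shift of an acyl group around a cyclopentadiene ring. I read the structures next. C3 is the carbonyl carbon of the ester group, and that whole group is what moves. The ring has five carbons. Going round it, I meet C5, C9, C8, C6 and C4, and then I am back at C5. So C4 and C5 are direct neighbours. On the left, C5 carries the methyl group and the ester group, and C4 carries the nitro group. On the right, C4 carries the nitro group and the ester group, and C5 carries the methyl group. So C3 passes from one ring atom to its neighbour, and the methyl and nitro groups stay where they are.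

The ring has to change with it. I check the drawing bond by bond. C4-C6 drops to a single bond. C8-C9 drops to a single bond. C5-C9 rises to a double bond. C6-C8 rises to a double bond. That settles the atoms, and I commit to C3 as the atom to follow.

Now I fix my terms. The level is B3LYP-D3(BJ)/def2-SVP in the gas phase, the energies are given in electronic energy and a barrier is counted from the minimum at the reactant end of the path, unless something else is named. Also, bond orders are Wiberg bond orders in the IAO basis.

I start the walk by watching the distances from C3 to C4 and to C5. 25% of the way along the stretch of the path in which the bonds change, the electronic energy at B3LYP-D3(BJ)/def2-SVP in the gas phase lies 21.6 kcal/mol above the minimum at the reactant end of the path; C3-C4 measures 2.17 Å (bond order 0.09), C3-C5 measures 1.70 Å (0.75).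

Now I turn to the top of the path. Where does the transition state lie? The transition state lies at 52% of the stretch of the path in which the bonds change. How high is it? The climb comes out as a barrier that comes to 34.4 kcal/mol above the minimum at the reactant end of the path, in electronic energy at B3LYP-D3(BJ)/def2-SVP in the gas phase. Beside it stands a barrier that comes to 36.8 kcal/mol above the minimum at the reactant end of the path, in electronic energy at ωB97M-V/def2-TZVP//B3LYP-D3(BJ)/def2-SVP in the gas phase.

I still want a grade for that saddle point. Taking the bond orders, how does it rate? At the transition state the two forming and breaking bonds stand, on average, at 51% of their change in bond order; under 40% counts as early and over 60% as late, so it is central; the per cent of the stretch measures something else, the place on the way. The path runs in one stage.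

Beyond the transition state, C3 stays the atom to watch, and I read the same two distances again. 74% of the way along the stretch of the path in which the bonds change, the electronic energy at B3LYP-D3(BJ)/def2-SVP in the gas phase lies 23.7 kcal/mol above the minimum at the reactant end of the path; C3-C4 measures 1.69 Å (bond order 0.74), C3-C5 measures 2.17 Å (0.11). At 74% of that stretch the path is not yet at its end: the energy there lies 18.4 kcal/mol above the minimum at the product end of the path. The whole step carries a 5.3 kcal/mol reaction energy between the minima at the two ends of the path, in electronic energy at B3LYP-D3(BJ)/def2-SVP in the gas phase.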